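Bonds to make and break in `C[N+:6](=[CH2:8])[CH-:1]/[C:2](C)=[C:10](/C1CC1)[CH3:3]>>C[N:6]([CH3:8])/[CH:1]=[C:2](/C)[C:10](C1CC1)=[CH2:3]`: H3-C8 forms and H3-C3 breaks. As drawn, from left to right, this step is a [1,6] shift of hydrogen from a methyl group, cis to the dipole on the far carbon of the vinyl group, to the methylene end of a vinyl azomethine ylide, giving an N-methyl-1-aminodiene. Reading the drawing, C3 is the methyl carbon on C10, and C8 is the methylene carbon on N6. C10 also carries the cyclopropyl ring, and C2 carries a methyl group. Other bonds change in the drawing too: C3-C10 rises to a double bond, C2-C1 rises to a double bond, C10-C2 drops to a single bond and N6-C8 drops to a single bond.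

Note to self on the structures: the saddle point and the minima on both sides were optimised at B3LYP-D3(BJ)/def2-SVP, and every further level here is a single point on those geometries. Two things are open. How high is the saddle point that carries H3 from C3 to C8? And what number does each of the other levels give for that same saddle point?

Convention for these notes: the level is B3LYP-D3(BJ)/def2-SVP in the gas phase, the energies are given in electronic energy and a barrier is counted from the reactant at its lowest located minimum, unless something else is named. At the geometry's own level, the step has a barrier that comes to 3.6 kcal/mol above the reactant at its lowest located minimum, in electronic energy at B3LYP-D3(BJ)/def2-SVP in the gas phase. Beside it goes a -22.1 kcal/mol reaction energy between the reactant and the product, each at its lowest located minimum, in electronic energy at B3LYP-D3(BJ)/def2-SVP in the gas phase.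

Now the single points, one functional after another. The step has a barrier that comes to 3.8 kcal/mol above the reactant at its lowest located minimum, in electronic energy at B3LYP/def2-SVP//B3LYP-D3(BJ)/def2-SVP in the gas phase. Write next to it a -22.0 kcal/mol reaction energy between the reactant and the product, each at its lowest located minimum, in electronic energy at B3LYP/def2-SVP//B3LYP-D3(BJ)/def2-SVP in the gas phase. With B3LYP-D3(BJ)/def2-SVP as the reference, B3LYP/def2-SVP//B3LYP-D3(BJ)/def2-SVP moves the barrier, counted from the reactant at its lowest located minimum, by no more than 0.2 kcal/mol, in electronic energy in the gas phase: the two values count as about the same.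

Next comes a barrier that comes to 2.1 kcal/mol above the reactant at its lowest located minimum, in electronic energy at PBE0-D3(BJ)/def2-SVP//B3LYP-D3(BJ)/def2-SVP in the gas phase. Its partner for the overall step is a -22.0 kcal/mol reaction energy between the reactant and the product, each at its lowest located minimum, in electronic energy at PBE0-D3(BJ)/def2-SVP//B3LYP-D3(BJ)/def2-SVP in the gas phase. With B3LYP-D3(BJ)/def2-SVP as the reference, PBE0-D3(BJ)/def2-SVP//B3LYP-D3(BJ)/def2-SVP gives a barrier, counted from the reactant at its lowest located minimum, that is 1.5 kcal/mol lower, in electronic energy in the gas phase.

Another single point returns a barrier that comes to 4.6 kcal/mol above the reactant at its lowest located minimum, in electronic energy at M06-2X/6-31G(d)//B3LYP-D3(BJ)/def2-SVP in the gas phase. With that barrier I note a -26.0 kcal/mol reaction energy between the reactant and the product, each at its lowest located minimum, in electronic energy at M06-2X/6-31G(d)//B3LYP-D3(BJ)/def2-SVP in the gas phase.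

The last two levels share a functional and differ in basis set, so I keep them side by side. One of them gives a barrier that comes to 3.7 kcal/mol above the reactant at its lowest located minimum, in electronic energy at ωB97X-D/def2-SVP//B3LYP-D3(BJ)/def2-SVP in the gas phase. For the overall step it gives a -25.6 kcal/mol reaction energy between the reactant and the product, each at its lowest located minimum, in electronic energy at ωB97X-D/def2-SVP//B3LYP-D3(BJ)/def2-SVP in the gas phase. With B3LYP-D3(BJ)/def2-SVP as the reference, ωB97X-D/def2-SVP//B3LYP-D3(BJ)/def2-SVP moves the barrier, counted from the reactant at its lowest located minimum, by no more than 0.1 kcal/mol, in electronic energy in the gas phase: the two values count as about the same.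

The other one gives a barrier that comes to 5.5 kcal/mol above the reactant at its lowest located minimum, in electronic energy at ωB97X-D/6-311+G(d,p)//B3LYP-D3(BJ)/def2-SVP in the gas phase. Its overall step comes with a -25.1 kcal/mol reaction energy between the reactant and the product, each at its lowest located minimum, in electronic energy at ωB97X-D/6-311+G(d,p)//B3LYP-D3(BJ)/def2-SVP in the gas phase. With B3LYP-D3(BJ)/def2-SVP as the reference, ωB97X-D/6-311+G(d,p)//B3LYP-D3(BJ)/def2-SVP gives a barrier, counted from the reactant at its lowest located minimum, that is 1.9 kcal/mol higher, in electronic energy in the gas phase.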